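A: First sight of the structures: `C[N:9]1N[CH:5](C)[O:3][CH2:1]1>>C[N:9]1N[CH:5]1C.[O:3]=[CH2:1]`. The forecaster pictured a ring fragmentation in a single event.

B: Read the drawing for me.

A: The five-membered ring holds C1, O3, C5, N9 and a second nitrogen that carries a hydrogen. C5 and N9 each bear a methyl group. C1-N9 and C5-O3 break, C5-N9 forms, and C1-O3 rises to a double bond. That leaves `C[CH:5]1N[N:9]1C`, a three-membered ring of C5 and the two nitrogens, beside `C=O`.

B: What did that suggest about the energy?

A: The forecaster reasoned that the step would break two sigma bonds and gain only one sigma bond and a carbonyl pi bond. It thought the three-membered ring of the product would add to the cost. The forecaster concluded that the step would be endothermic.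

B: And the transition state?

A: The forecaster reasoned that an endothermic step would place the transition state late, with both breaking bonds much elongated and C5-N9 partly formed.

B: Which breaking bond did it put in front?

A: The forecaster argued that the carbonyl forming at C1 would help the loss of C1-N9. It expected that bond to be the more advanced of the two and C5-O3 to trail it with a shorter stretch.

B: And the height of the barrier?

A: The forecaster judged that the endothermic character, the product ring and two bonds breaking in one event would all push the barrier up.

B: Now the calculation. Is there a proper saddle point?

A: The optimised structure has a single imaginary frequency of 534i cm-1. The reacting atoms form a ring of four atoms: C1, O3, C5 and N9. The path runs in one stage.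

B: How high does it stand?

A: What follows is electronic energy at ωB97M-V/def2-TZVP on geometries from B3LYP-D3(BJ)/def2-SVP in the gas phase wherever nothing else is named, with each barrier counted from the minimum at the reactant end of the path. The two ends of the path are separated by a 36.2 kcal/mol reaction energy in electronic energy between the minima at the two ends of the path at ωB97M-V/def2-TZVP//B3LYP-D3(BJ)/def2-SVP in the gas phase. Next comes a barrier in electronic energy above the minimum at the reactant end of the path at ωB97M-V/def2-TZVP//B3LYP-D3(BJ)/def2-SVP in the gas phase that comes to 86.5 kcal/mol. The blind forecast of 52.0 kcal/mol for the barrier in electronic energy above the minimum at the reactant end of the path at ωB97M-V/def2-TZVP//B3LYP-D3(BJ)/def2-SVP in the gas phase came out 34.5 kcal/mol too low.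

B: Take the oxygen side of the ring.

A: The computed path has C5-O3 at 1.43 Å at the reactant end of the path and C5-O3 at 2.38 Å at the transition state. The forecast of 1.90 Å for C5-O3 came out 0.48 Å too short.

B: The nitrogen side?

A: Here the structures carry C1-N9 at 1.47 Å at the reactant end of the path and C1-N9 at 1.56 Å at the transition state. The forecast of 2.10 Å for C1-N9 came out 0.54 Å too long.

B: And the new bond?

A: The path gives C5-N9 at 1.90 Å and then C5-N9 at 1.44 Å at the product end of the path.

B: Where does the charge sit?

A: The charges are IAO charges and the bond orders are of Wiberg's kind, in the IAO basis, at B3LYP-D3(BJ)/def2-SVP. Oxygen has -0.42 e on O3 at the reactant end of the path and -0.63 e on O3 at the transition state. Its partner across the ring has -0.20 e on N9 at the reactant end of the path and -0.05 e on N9 at the transition state.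

B: How far has each bond come at the saddle point?

A: The structure there has C5-N9 with a bond order of 0.49, C5-O3 with a bond order of 0.25 and C1-N9 with a bond order of 0.79. The carbonyl end shows C1-O3 with a bond order of 1.29. In terms of progress, C5-N9 has made 49% of its change in bond order. For the oxygen side, C5-O3 has made 74% of its change in bond order. On the nitrogen side, C1-N9 has made 21% of its change in bond order. Along the path C5-O3 changes before C1-N9. The forecast that C1-N9 would be the more advanced of the two does not hold. On average the three forming and breaking bonds stand at 48% of their change in bond order at the transition state. The blind forecast that the transition state would be late does not hold: the saddle point is central.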